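Student: If I quote a barrier for this cycloaddition, how far does the number depend on the level named beside it?

Tutor: Let us begin with the molecules themselves. The diene `N#C/[CH:1]=[CH:9]\[CH:7]=[CH2:5]` is a four-carbon chain, C1, C9, C7 and C5. A cyano group sits on C1, while C5 is an unsubstituted methylene end. The other reactant, `O=C[CH:6]=[CH2:4]`, has one carbon-carbon double bond, C4-C6. The aldehyde group sits on C6, and C4 is again a methylene end. In the product `N#C[C@@H:1]1[CH:9]=[CH:7][CH2:5][CH2:4][C@@H:6]1C=O` a six-membered ring has closed. C5-C4 forms between the two methylene ends, and C1-C6 forms between the two carbons that bear the substituents, so the cyano and aldehyde groups end up on neighbouring ring carbons. C5-C7 drops to a single bond, C9-C1 drops to a single bond, C4-C6 drops to a single bond, and C7-C9 rises to a double bond. At the saddle point the six reacting atoms form a ring, the diene is s-cis, and the approach is exo.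

The structures tell us which bonds change; they are silent about the height of the climb. For that we need a convention, and here it is: the level is B3LYP-D3(BJ)/def2-SVP in the gas phase and the energies are given in electronic energy, unless something else is named; a barrier is counted from the separated molecules. The saddle point and the minima on both sides were optimised there, and every other level is a single point on those structures.

How high is the climb at the geometry's own level? The calculation finds a barrier of 16.0 kcal/mol in electronic energy above the separated molecules at B3LYP-D3(BJ)/def2-SVP in the gas phase. The energy of the whole reaction appears as a reaction energy in electronic energy between the separate, relaxed molecules of the two sides at B3LYP-D3(BJ)/def2-SVP in the gas phase that comes to -38.5 kcal/mol.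

What does the other basis set give? This single point yields a barrier of 15.6 kcal/mol in electronic energy above the separated molecules at B3LYP-D3(BJ)/6-31G(d)//B3LYP-D3(BJ)/def2-SVP in the gas phase. Set against the geometry's own level, in electronic energy in the gas phase, the change from B3LYP-D3(BJ)/def2-SVP to B3LYP-D3(BJ)/6-31G(d)//B3LYP-D3(BJ)/def2-SVP moves the barrier, counted from the separated molecules, by 0.5 kcal/mol, which counts as about the same. Its companion is a reaction energy in electronic energy between the separate, relaxed molecules of the two sides at B3LYP-D3(BJ)/6-31G(d)//B3LYP-D3(BJ)/def2-SVP in the gas phase that comes to -37.7 kcal/mol.

And what of the remaining level? Here the result is a barrier of 14.2 kcal/mol in electronic energy above the separated molecules at PBE0-D3(BJ)/def2-SVP//B3LYP-D3(BJ)/def2-SVP in the gas phase, beside a reaction energy in electronic energy between the separate, relaxed molecules of the two sides at PBE0-D3(BJ)/def2-SVP//B3LYP-D3(BJ)/def2-SVP in the gas phase that comes to -49.1 kcal/mol. As for the shift, in electronic energy in the gas phase, the change from B3LYP-D3(BJ)/def2-SVP to PBE0-D3(BJ)/def2-SVP//B3LYP-D3(BJ)/def2-SVP lowers the barrier, counted from the separated molecules, by 1.8 kcal/mol. Outside that comparison, ωB97M-V/def2-TZVP, which benchmarks usually find more accurate, gives this step a barrier of 24.0 kcal/mol and a reaction energy of -41.2 kcal/mol on the same geometries.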